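Let us put the step on the board: `Cl[C:5]([CH:9]=[CH2:4])=[CH2:1].Fc1cc(F)cc(C[CH:3]=[O:8])c1>>Fc1cc(F)cc(C[C@@H:3]2[CH2:4][CH:9]=[C:5](Cl)[CH2:1][O:8]2)c1`. Two bonds have to be made, C4-C3 and C1-O8. The aldehyde carbon C3 joins the diene end C4, and the aldehyde oxygen O8 joins the other diene end C1. C3-O8 drops to a single bond. C4-C9 drops to a single bond, C5-C1 drops to a single bond, and C9-C5 rises to a double bond. The chlorine sits on C5 on both sides of the arrow, and every atom of both molecules stays in the product. The new ring holds C3, C4, C9, C5, C1 and O8, six atoms, and the difluorophenyl ring is joined to C3 through a methylene group.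

As drawn, from left to right, this step is a hetero-Diels-Alder reaction of a diene with a heterodienophile.

At the transition state the reacting atoms form a ring of six atoms, and the shape is endo. So we have one saddle point on the board. How high is it? And when we quote its barrier, which number do we mean, and where does that number go as we change the kind of energy or the method?

We need a convention to begin with: unless something else is named, barriers are counted from the separated molecules and given in electronic energy, in the gas phase, at ωB97M-V/def2-TZVP//B3LYP-D3(BJ)/def2-SVP. For this saddle point the calculation gives a 24.5 kcal/mol barrier at ωB97M-V/def2-TZVP//B3LYP-D3(BJ)/def2-SVP in the gas phase, in electronic energy, above the separated molecules. That is our starting point, and now we keep the structures and walk through the other kinds of energy.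

With zero-point energy included, we reach a 26.8 kcal/mol barrier at ωB97M-V/def2-TZVP//B3LYP-D3(BJ)/def2-SVP in the gas phase, in electronic energy with zero-point energy, above the separated molecules. The enthalpy of activation is the heat that has to go in, at constant pressure, to take the separated molecules to the saddle point. For this step we write down a 25.8 kcal/mol barrier at ωB97M-V/def2-TZVP//B3LYP-D3(BJ)/def2-SVP in the gas phase, in enthalpy, above the separated molecules. Free energy comes next, and the board now carries a 41.8 kcal/mol barrier at ωB97M-V/def2-TZVP//B3LYP-D3(BJ)/def2-SVP in the gas phase, in free energy (harmonic, 1 atm), above the separated molecules. With the low modes treated differently, we have a 42.1 kcal/mol barrier at ωB97M-V/def2-TZVP//B3LYP-D3(BJ)/def2-SVP in the gas phase, in free energy (low modes after Grimme, 1 atm), above the separated molecules. Then we change the standard state, and the harmonic treatment gives a 40.0 kcal/mol barrier at ωB97M-V/def2-TZVP//B3LYP-D3(BJ)/def2-SVP in the gas phase, in free energy (harmonic, 1 M), above the separated molecules. The treatment of the low modes on that same standard state gives a 40.3 kcal/mol barrier at ωB97M-V/def2-TZVP//B3LYP-D3(BJ)/def2-SVP in the gas phase, in free energy (low modes after Grimme, 1 M), above the separated molecules.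

Now we hold the geometries still and change only the method. What does each method make of the same structures? On the geometries optimised at B3LYP-D3(BJ)/def2-SVP, the saddle point's and those of the minima on both sides, the barrier in electronic energy above the separated molecules in the gas phase comes to 17.4 kcal/mol at B3LYP-D3(BJ)/def2-SVP, 16.2 kcal/mol at PBE0-D3(BJ)/def2-SVP, 21.6 kcal/mol at ωB97X-D/def2-SVP, 25.9 kcal/mol at ωB97X-D/def2-TZVP and 24.5 kcal/mol at ωB97M-V/def2-TZVP.

Each of these stands at its own distance from the method that built the geometries. To begin with, going from B3LYP-D3(BJ)/def2-SVP to PBE0-D3(BJ)/def2-SVP//B3LYP-D3(BJ)/def2-SVP, in electronic energy in the gas phase, lowers the barrier, counted from the separated molecules, by 1.2 kcal/mol. Next, going from B3LYP-D3(BJ)/def2-SVP to ωB97X-D/def2-SVP//B3LYP-D3(BJ)/def2-SVP, in electronic energy in the gas phase, raises the barrier, counted from the separated molecules, by 4.2 kcal/mol. Then, going from B3LYP-D3(BJ)/def2-SVP to ωB97X-D/def2-TZVP//B3LYP-D3(BJ)/def2-SVP, in electronic energy in the gas phase, raises the barrier, counted from the separated molecules, by 8.5 kcal/mol.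

Where does the step lead?

The path ends with a reaction energy of -21.3 kcal/mol at B3LYP-D3(BJ)/def2-SVP in the gas phase, in electronic energy, between the minima at the two ends of the path. The step has a reaction energy of -22.3 kcal/mol at ωB97M-V/def2-TZVP//B3LYP-D3(BJ)/def2-SVP in the gas phase, in electronic energy, between the minima at the two ends of the path.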